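`[H]/N=[C:5](/C)[C@H:2](C)[CH:3]=[O:4]`

In `[H]/[N:9]=[C:5](/C)[C@H:2](C)[CH:3]=O` the carbon C2 bears a methyl group and one hydrogen and stands between two doubly bonded carbons: C3 of a formyl group and C5 of an imine. C5 carries a second methyl group and a double bond to N9, and N9 bears one hydrogen. The formyl oxygen, labelled O4 in channel 2, is double-bonded to C3. Two rival channels share this reactant.

Channel 1 is drawn as `[H]/[N:9]=[C:5](/C)[C@H:2](C)[CH:3]=O>>C[C@@:5]1([CH:3]=O)[NH:9][C@@H:2]1C`. Here C5-C3 forms, C2-N9 forms and C2-C3 breaks, while C5-N9 drops to a single bond. The product, `C[C@H]1N[C@@]1(C)C=O`, holds a three-membered ring of two carbons and one nitrogen, with the formyl group on a ring carbon that also bears a methyl group. Channel 2 is drawn as `[H]/N=[C:5](/C)[C@H:2](C)[CH:3]=[O:4]>>[H]/N=[C:5](/C)[O:4]/[CH:3]=[CH:2]\C`. Here C5-O4 forms and C2-C5 breaks, C3-O4 drops to a single bond and C2-C3 rises to a double bond. Its product, `[H]/N=[C:5](/C)[O:4]/[CH:3]=[CH:2]\C`, is an open chain in which O4 joins C5 to a carbon-carbon double bond.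

The forecaster reasoned that the lone pair on N9 would be a good nucleophile toward C2. The forecaster judged that C5 would be a natural acceptor for the migrating formyl group. The forecaster thought that the participation of the lone pair would make the reorganisation cooperative. For channel 2 the forecaster pictured a migrating C5 weakly bonded to both C2 and O4 with poor orbital overlap. The forecaster mistakenly held that the methyl group on C2 would offer no stabilisation to positive character developing there, though a methyl group is a donor and does stabilise such a charge. The forecaster concluded that this transition state would be the more demanding of the two. The forecaster expected that channel 1 would have the lower barrier and that a gap of definite size would separate the two.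

Unless something else is named, an energy here is an electronic energy at B3LYP-D3/TZVP in the gas phase, and a barrier is counted from the reactant as the data set optimised it on its own. The energies are the RGD1 data set's own, at B3LYP-D3/TZVP; the set assigned each saddle point to its reaction with a trained classifier and reports no path followed from any of them at a DFT level; bond orders and charges are ours, at B3LYP-D3(BJ)/def2-SVP on the data set's geometries. The blind forecast that channel 1 would have the lower barrier does not hold: the barrier in electronic energy at B3LYP-D3/TZVP in the gas phase (above the reactant as the data set optimised it on its own) on channel 1, 92.2 kcal/mol, is higher than that on channel 2, 69.2 kcal/mol. On the size of the separation: the blind forecast of 8.0 kcal/mol for the gap by which channel 1 would lie below the other, both barriers taken in electronic energy at B3LYP-D3/TZVP in the gas phase (above the reactant as the data set optimised it on its own), came out 31.0 kcal/mol too large.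

The saddle points themselves come next. In each channel the reacting atoms form a ring of four atoms there: C2, C3, C5 and N9 in channel 1, and C2, C3, O4 and C5 in channel 2. For the changing bonds, the bond orders are of Wiberg's kind, in the IAO basis, at B3LYP-D3(BJ)/def2-SVP on the data set's geometries. Channel 1 shows 1.58 Å for C5-C3 and 2.09 Å for C2-N9 and 1.58 Å for C2-C3 at the transition state of channel 1. On average the three forming and breaking bonds stand at 45% of their change in bond order. Channel 2 presents 2.13 Å for C5-O4 and 2.58 Å for C2-C5 at the transition state of channel 2. On average the two forming and breaking bonds stand at 51% of their change in bond order.

Now the reaction energies. The reaction energy in electronic energy at B3LYP-D3/TZVP in the gas phase (between the molecules of the two sides, each as the data set optimised it on its own) on channel 1, 17.3 kcal/mol, is higher than that on channel 2, 6.4 kcal/mol. Side by side, the barrier in electronic energy at B3LYP-D3/TZVP in the gas phase (above the reactant as the data set optimised it on its own) of channel 2 lies 23.0 kcal/mol below that of channel 1. No winner is named among these channels: the data set holds further channels from this reactant that are not told here.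

How even is the progress of the changing bonds at each saddle point? The synchronicity at the transition state of channel 2, 0.34, is smaller than that at the transition state of channel 1, 0.61. The transition state is central in both channels. Now the bonds of channel 1, taken in pairs. At the transition state of channel 1, C2-N9 is less advanced than C5-C3. At the transition state of channel 1, C2-C3 is less advanced than C2-N9. Channel 2 has a single pair of such bonds. At the transition state of channel 2, C5-O4 is less advanced than C2-C5.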